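`C=C/[CH:7]=[CH:2]\[CH:1]=[CH:9]/[CH2:5]CC(C)C`

Let us start at the two ends of the chain. C5 bears an isobutyl group and H5, with C9 next to it; C7 bears a vinyl group, with C2 next to it. The path from C5 to C7 runs through C9, C1 and C2. We write the step on the board: `C=C/[CH:7]=[CH:2]\[CH:1]=[CH:9]/[CH2:5]CC(C)C>>C=C[CH2:7]/[CH:2]=[CH:1]\[CH:9]=[CH:5]\CC(C)C`. The step drawn here, read from left to right, is a [1,5]-sigmatropic hydrogen shift.

Reading the two sides against each other, we see H5-C5 break and H5-C7 form. C5-C9 rises to a double bond, C1-C2 rises to a double bond, C9-C1 drops to a single bond and C2-C7 drops to a single bond.

We have the saddle point and the minima on both sides optimised at B3LYP-D3(BJ)/def2-SVP, and every other level is a single point on those geometries. How high is the barrier where the saddle point was found? What does each of the other levels give for this same saddle point? And what becomes of the energy between the two ends?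

Before we write any number, one convention: energies are given in electronic energy at B3LYP-D3(BJ)/def2-SVP in the gas phase and a barrier is counted from the reactant at its lowest located minimum, unless something else is named. For the saddle point as found, the calculation gives a barrier of 39.8 kcal/mol at B3LYP-D3(BJ)/def2-SVP in the gas phase, in electronic energy, above the reactant at its lowest located minimum. Our first single point brings a barrier of 42.0 kcal/mol at M06-2X/6-31G(d)//B3LYP-D3(BJ)/def2-SVP in the gas phase, in electronic energy, above the reactant at its lowest located minimum. A second single point, with the same functional on another basis set, brings a barrier of 41.9 kcal/mol at M06-2X/6-311+G(d,p)//B3LYP-D3(BJ)/def2-SVP in the gas phase, in electronic energy, above the reactant at its lowest located minimum. A third has another functional and another basis set, and we write down a barrier of 42.3 kcal/mol at ωB97X-D/def2-TZVP//B3LYP-D3(BJ)/def2-SVP in the gas phase, in electronic energy, above the reactant at its lowest located minimum. A fourth keeps that basis set under another functional, and for it we note a barrier of 41.9 kcal/mol at ωB97M-V/def2-TZVP//B3LYP-D3(BJ)/def2-SVP in the gas phase, in electronic energy, above the reactant at its lowest located minimum.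

Now the reaction energies, in the same order of levels. The optimised minima themselves have a 4.8 kcal/mol reaction energy at B3LYP-D3(BJ)/def2-SVP in the gas phase, in electronic energy, between the reactant and the product, each at its lowest located minimum. Our first single point brings a 3.5 kcal/mol reaction energy at M06-2X/6-31G(d)//B3LYP-D3(BJ)/def2-SVP in the gas phase, in electronic energy, between the reactant and the product, each at its lowest located minimum. From the second we take a 3.1 kcal/mol reaction energy at M06-2X/6-311+G(d,p)//B3LYP-D3(BJ)/def2-SVP in the gas phase, in electronic energy, between the reactant and the product, each at its lowest located minimum. The third leaves us with a 3.2 kcal/mol reaction energy at ωB97X-D/def2-TZVP//B3LYP-D3(BJ)/def2-SVP in the gas phase, in electronic energy, between the reactant and the product, each at its lowest located minimum. The fourth yields a 2.4 kcal/mol reaction energy at ωB97M-V/def2-TZVP//B3LYP-D3(BJ)/def2-SVP in the gas phase, in electronic energy, between the reactant and the product, each at its lowest located minimum.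

Back to the saddle point, and to each barrier set against the one at the geometry's own level, again in the same order. For the first single point, from B3LYP-D3(BJ)/def2-SVP to M06-2X/6-31G(d)//B3LYP-D3(BJ)/def2-SVP the barrier, counted from the reactant at its lowest located minimum, rises by 2.2 kcal/mol; both barriers are in electronic energy in the gas phase. For the second, from B3LYP-D3(BJ)/def2-SVP to M06-2X/6-311+G(d,p)//B3LYP-D3(BJ)/def2-SVP the barrier, counted from the reactant at its lowest located minimum, rises by 2.1 kcal/mol; both barriers are in electronic energy in the gas phase. With the third, from B3LYP-D3(BJ)/def2-SVP to ωB97X-D/def2-TZVP//B3LYP-D3(BJ)/def2-SVP the barrier, counted from the reactant at its lowest located minimum, rises by 2.5 kcal/mol; both barriers are in electronic energy in the gas phase. And for the fourth, from B3LYP-D3(BJ)/def2-SVP to ωB97M-V/def2-TZVP//B3LYP-D3(BJ)/def2-SVP the barrier, counted from the reactant at its lowest located minimum, rises by 2.1 kcal/mol; both barriers are in electronic energy in the gas phase.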